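I start with what the forecaster could see. It had the two drawn structures, the list of bonds that change, the method and the medium. It had no energy, no length and no frequency from the calculation.

I look at the same structures. The reactant is `N[c:8]1[nH]c(=O)[nH:2][cH:5]1`. It is a five-membered ring with two ring carbons next to each other, C5 and C8. C8 carries the exocyclic amino group. C5 carries H5 and is bonded to the ring nitrogen N2. The product is `N[C@H:8]1NC(=O)[NH+:2]=[C-:5]1`. The former H5 now sits on C8, which has four single bonds. C5 has no hydrogen and is drawn with a negative formal charge, and N2 is drawn with a positive one. I commit to the bookkeeping. C5-H5 breaks. C8-H5 forms. C8-C5 drops to a single bond. C5-N2 rises to a double bond. One hydrogen crosses one carbon-carbon bond, so the reacting atoms H5, C5 and C8 make a ring of three.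

Now the forecaster's reasoning. The forecaster reasoned that the product gives up the cyclic conjugation of the reactant and separates charge. It expected the product to lie well above the reactant for that reason. The forecaster held that a hydrogen bridging two neighbouring carbons has poor overlap with both. It expected the amino group on C8 and the nitrogen next to C5 to help only slightly. From these two costs it guessed a very high barrier. The forecaster argued that a step climbing so steeply should have a late transition state. It pictured the hydrogen bridging the two carbons, and it expected the breaking bond to be stretched beyond the forming one.

Next I ask what the calculation gives, geometry first. On the shape of the path, the path has a single stage. The starting geometry has C5-H5 at 1.08 Å at the reactant end of the path. The saddle point shows C8-H5 at 1.29 Å and C5-H5 at 1.42 Å at the transition state. Its vibrational analysis gives a single imaginary frequency of 1052i cm-1. Within that mode, C5-H5 makes up 64% of the stretching of the two forming and breaking bonds in the imaginary mode.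

How far have the bonds changed there? One convention before I go on: the bond orders are of Wiberg's kind, in the IAO basis and the charges are IAO charges, at B3LYP-D3(BJ)/def2-SVP. The calculation gives a C8-H5 bond order of 0.51 at the transition state and a C5-H5 bond order of 0.37. The ring bonds respond as well, with a C8-C5 bond order of 1.20 and a C5-N2 bond order of 1.25. As an overall measure, the two forming and breaking bonds have made 59% of their change in bond order on average. What does the carbon that gives up the hydrogen carry? The calculation gives a charge of -0.18 e on C5 at the reactant end of the path and a charge of -0.26 e on C5 at the transition state.

Now I need energies. The convention is this: barriers are counted from the minimum at the reactant end of the path; unless something else is named they are given in electronic energy, in the gas phase, at ωB97M-V/def2-TZVP//B3LYP-D3(BJ)/def2-SVP. The calculation gives a 53.4 kcal/mol barrier in electronic energy above the minimum at the reactant end of the path at ωB97M-V/def2-TZVP//B3LYP-D3(BJ)/def2-SVP in the gas phase. For the whole step it gives a reaction energy of 35.9 kcal/mol in electronic energy between the minima at the two ends of the path at ωB97M-V/def2-TZVP//B3LYP-D3(BJ)/def2-SVP in the gas phase.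

I go through the guesses one at a time. On the forming bond, the blind forecast of 1.25 Å for C8-H5 at the transition state came out 0.04 Å too short, which counts as a hit. On the breaking bond, the forecast of 1.40 Å for C5-H5 came out 0.02 Å too short, which counts as a hit. On the position of the saddle point, the blind forecast that the transition state would be late does not hold: the transition state is central. On the height of the climb, the blind forecast of 75.0 kcal/mol for the barrier in electronic energy above the minimum at the reactant end of the path at ωB97M-V/def2-TZVP//B3LYP-D3(BJ)/def2-SVP in the gas phase came out 21.6 kcal/mol too high.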